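Ring first, for the reaction `CO[c:1]1[cH:4][cH:3]o[cH:6]1.CN(C)C(=O)C[CH:2]=[O:8]>>CO[C:1]1=[CH:4][C@@H:3]2O[C@H:6]1[O:8][C@@H:2]2CC(=O)N(C)C`: at the transition state, which is endo, the reacting atoms C3, C4, C1, C6, O8 and C2 form a ring of six.

Now a walk round the structures. On the left, the methoxy group stands on C1 of a five-membered ring, and C3 and C6 each carry the ring oxygen. Drawn with alternating bonds, that ring has its double bonds at C3-C4 and C1-C6. In the other molecule, C2 is the aldehyde carbon, O8 is its oxygen, and a methylene links C2 to the dimethylamide group. Two bonds form: C3-C2 and C6-O8. C3-C4 drops to a single bond, C1-C6 drops to a single bond, C2-O8 drops to a single bond, and C4-C1 rises to a double bond. The ring oxygen stays bonded to C3 and C6, so it ends up as a bridge between them. On the right, C1 still carries the methoxy group and C2 still carries the methylene.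

The step drawn here, read from left to right, is a hetero-Diels-Alder reaction of a diene with a heterodienophile.

The saddle point and the minima on both sides were optimised at B3LYP-D3(BJ)/def2-SVP, and every other level here is a single point on those geometries. How far does the barrier differ from one level to the next? Which way does each shift go? A barrier in these notes always belongs to a level. What follows is electronic energy at B3LYP-D3(BJ)/def2-SVP in the gas phase, with each barrier counted from the separated molecules, wherever nothing else is named.

Shifts before barriers, one level at a time. To begin, going from B3LYP-D3(BJ)/def2-SVP to B3LYP/6-31G(d)//B3LYP-D3(BJ)/def2-SVP, in electronic energy in the gas phase, raises the barrier, counted from the separated molecules, by 5.6 kcal/mol. Staying with that basis set, going from B3LYP-D3(BJ)/def2-SVP to M06-2X/6-31G(d)//B3LYP-D3(BJ)/def2-SVP, in electronic energy in the gas phase, moves the barrier, counted from the separated molecules, by 0.3 kcal/mol: the two values count as about the same. Next, going from B3LYP-D3(BJ)/def2-SVP to PBE0-D3(BJ)/def2-SVP//B3LYP-D3(BJ)/def2-SVP, in electronic energy in the gas phase, lowers the barrier, counted from the separated molecules, by 3.6 kcal/mol. With the same name and the other basis set, going from B3LYP-D3(BJ)/def2-SVP to PBE0-D3(BJ)/def2-TZVP//B3LYP-D3(BJ)/def2-SVP, in electronic energy in the gas phase, lowers the barrier, counted from the separated molecules, by 1.1 kcal/mol. Finally, going from B3LYP-D3(BJ)/def2-SVP to ωB97X-D/def2-TZVP//B3LYP-D3(BJ)/def2-SVP, in electronic energy in the gas phase, raises the barrier, counted from the separated molecules, by 4.4 kcal/mol.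

Now the barriers themselves, taken in that same order. On the geometries optimised at B3LYP-D3(BJ)/def2-SVP, the saddle point's and those of the minima on both sides, the barrier in electronic energy above the separated molecules in the gas phase comes to 21.4 kcal/mol at B3LYP-D3(BJ)/def2-SVP, 27.0 kcal/mol at B3LYP/6-31G(d), 21.7 kcal/mol at M06-2X/6-31G(d), 17.8 kcal/mol at PBE0-D3(BJ)/def2-SVP, 20.3 kcal/mol at PBE0-D3(BJ)/def2-TZVP and 25.8 kcal/mol at ωB97X-D/def2-TZVP.

What about the two ends of the step? How does the product stand against the separated reactants at each level? For the step as drawn, the calculation has a -2.6 kcal/mol reaction energy between the separate, relaxed molecules of the two sides, in electronic energy at B3LYP-D3(BJ)/def2-SVP in the gas phase. In the same order as before, the next entry is a 5.8 kcal/mol reaction energy between the separate, relaxed molecules of the two sides, in electronic energy at B3LYP/6-31G(d)//B3LYP-D3(BJ)/def2-SVP in the gas phase. Then comes a -8.9 kcal/mol reaction energy between the separate, relaxed molecules of the two sides, in electronic energy at M06-2X/6-31G(d)//B3LYP-D3(BJ)/def2-SVP in the gas phase. Next in my notes stands a -10.1 kcal/mol reaction energy between the separate, relaxed molecules of the two sides, in electronic energy at PBE0-D3(BJ)/def2-SVP//B3LYP-D3(BJ)/def2-SVP in the gas phase. With the other basis set, the entry is a -6.1 kcal/mol reaction energy between the separate, relaxed molecules of the two sides, in electronic energy at PBE0-D3(BJ)/def2-TZVP//B3LYP-D3(BJ)/def2-SVP in the gas phase. The notes close on a -2.2 kcal/mol reaction energy between the separate, relaxed molecules of the two sides, in electronic energy at ωB97X-D/def2-TZVP//B3LYP-D3(BJ)/def2-SVP in the gas phase.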